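`O=C[C:8]1=[CH:7][CH2:9][C:4](=[O:3])[CH2:2]1`

Two bonds have to break, C9-C4 and C2-C4, in this reaction: `O=C[C:8]1=[CH:7][CH2:9][C:4](=[O:3])[CH2:2]1>>O=C[C:8]([CH:7]=[CH2:9])=[CH2:2].[C-:4]#[O+:3]`. As drawn, from left to right, this step is a cheletropic loss of carbon monoxide from a cyclic ketone to a diene. The reactant, `O=C[C:8]1=[CH:7][CH2:9][C:4](=[O:3])[CH2:2]1`, is a five-membered cyclic ketone. Its ketone carbon is C4, double-bonded to O3, and the two breaking bonds are the links from C4 to the ring methylene carbons C9 and C2. The alkene of the ring is C7-C8, where C8 carries a formyl group and C7 carries one hydrogen. The product side holds two separate molecules. One is `[CH2:9]=[CH:7][C:8](=[CH2:2])C=O`, the open-chain diene, in which C9 and C2 are methylene ends. C9-C7 rises to a double bond, C8-C2 rises to a double bond, and C7-C8 drops to a single bond. The other molecule is `[C-:4]#[O+:3]`, carbon monoxide, made up of C4 and O3 alone. C4-O3 is drawn there as a triple bond, with a formal negative charge on C4 and a formal positive charge on O3. The class is one in which one molecule becomes two; a reaction energy here is the product side's energy less the reactant side's, taken between the separate, relaxed molecules of the two sides; a single level serves throughout, B3LYP-D3(BJ)/def2-SVP in the gas phase, for geometries and harmonic frequencies too; free energies are for ideal gases at 298.15 K, each species at 1 atm. In electronic energy the reaction energy is 30.7 kcal/mol, in free energy 16.3 kcal/mol: this step's correction comes to -14.4 kcal/mol. -12.0 kcal/mol is the entropy term by itself: splitting one molecule into two trades vibration for translation and rotation; zero-point energy and thermal enthalpy make up the other -2.4 kcal/mol of the correction. Over all 8,144 computed steps in which one molecule becomes two, whatever their class, none larger than 24 non-hydrogen atoms, -15.1 kcal/mol is the median correction, and from -17.1 kcal/mol to -13.3 kcal/mol lie four in five; for a step whose class is not counted, that gives: electronic reaction energy less 15.1 kcal/mol, margin 2.0 kcal/mol. That margin comes from the steps counted, most of which lose a small molecule, and does not hold for every class: many steps that split a molecule take off about 18 kcal/mol. Narrowed to this class (454 counted steps) the median correction is -14.8 kcal/mol and four in five fall between -15.3 kcal/mol and -14.1 kcal/mol; this step lies inside that range. The reaction energy in free energy of a further step of this class is estimated by its electronic reaction energy less 14.8 kcal/mol, the margin being 0.7 kcal/mol, as far as that range reaches from the median; a margin here is on the correction alone, not on the reaction energy's own accuracy. Worked on this step, the rule by the count of molecules gives 15.6 kcal/mol; computed: 16.3 kcal/mol; 0.7 kcal/mol apart, inside the count's margin of 2.0 kcal/mol. The class's rule, worked likewise: 30.7 kcal/mol less 14.8 kcal/mol gives 15.9 kcal/mol, 0.4 kcal/mol from the computed 16.3 kcal/mol, inside the class's margin of 0.7 kcal/mol; on this step the class's rule is the closer of the two.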